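`Fc1cc(F)cc([C:9]2(c3cc(F)cc(F)c3)[N:6]=[N:8][CH2:1][S:3]2)c1`

Does this step come down to breaking C1-N8 and N6-C9, and what has to be made in their place: `Fc1cc(F)cc([C:9]2(c3cc(F)cc(F)c3)[N:6]=[N:8][CH2:1][S:3]2)c1>>Fc1cc(F)cc([C-:9](c2cc(F)cc(F)c2)[S+:3]=[CH2:1])c1.[N:6]#[N:8]`?

Yes, those are the two bonds that break, and the drawing answers the rest of your question.

As drawn, from left to right, this step is a loss of dinitrogen from a 2,5-dihydro-1,3,4-thiadiazole to a reactive thiocarbonyl ylide, which goes on to a thiirane in the Barton-Kellogg olefination.

The reactant, `Fc1cc(F)cc([C:9]2(c3cc(F)cc(F)c3)[N:6]=[N:8][CH2:1][S:3]2)c1`, holds a five-membered ring of one sulfur, two nitrogens and two carbons. Round that ring, C9 is bonded to N6, N6 is double-bonded to N8, N8 is bonded to C1, C1 is bonded to S3, and S3 is bonded back to C9. Both bonds that break belong to this ring, and they lie on either side of the nitrogen pair. C1 is a methylene carbon with two hydrogens. C9 has no hydrogen: it carries two phenyl rings, each with fluorine at both positions meta to C9. S3 has only its two ring neighbours.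

There are two molecules on the product side. One is dinitrogen, `[N:6]#[N:8]`, in which N6 and N8 are joined by a triple bond and have no other partner. The other is the open ylide, `[CH2:1]=[S+:3][C-:9](c1cc(F)cc(F)c1)c1cc(F)cc(F)c1`, in which S3 stands between C1 and C9. C1-S3 rises to a double bond, and C1 is now a methylene end. S3 has a formal positive charge. C9 has a formal negative charge and carries both fluorinated rings.

As for what is made, no bond joins two atoms that were apart in the ring.

Each reaction energy is taken between the separate, relaxed molecules of the two sides; all energies are electronic energies in the gas phase; one set of geometries, optimised at B3LYP-D3(BJ)/def2-SVP, serves both levels. For this step the calculation gives a reaction energy of -2.9 kcal/mol at B3LYP/def2-SVP and of 2.3 kcal/mol at B3LYP-D3(BJ)/def2-SVP: the reaction energy shifts by +5.2 kcal/mol; the reaction energy's sign turns between the two levels. In this class, with 31 steps counted, the shift has a median of +5.2 kcal/mol, eight of ten from +3.3 kcal/mol to +6.1 kcal/mol; this step, one of those counted, lies inside that span. Given a further step of the class, add 5.2 kcal/mol to the value at B3LYP/def2-SVP, and the result estimates its reaction energy at B3LYP-D3(BJ)/def2-SVP, allowing 1.9 kcal/mol, as far as that span reaches from the median; the margin tells how well the one level can stand in for the other in this class, not how accurate either is. Worked on this step, -2.9 kcal/mol plus 5.2 kcal/mol makes 2.3 kcal/mol: the value at B3LYP-D3(BJ)/def2-SVP, to the tenth. B3LYP-D3(BJ)/def2-SVP puts this step's reaction energy too high: on the same geometries ωB97M-V/def2-TZVP gives -0.6 kcal/mol. In electronic energy the step then lies too near zero to be called uphill or downhill.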